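`O=[N+]([O-])c1cccc([C@:9]2(C(F)(F)F)[CH2:2][C:6](=O)[O:3]2)c1`

Two bonds have to break, C2-C9 and O3-C6, and no bond forms between atoms that were apart: `O=[N+]([O-])c1cccc([C@:9]2(C(F)(F)F)[CH2:2][C:6](=O)[O:3]2)c1>>O=[C:6]=[CH2:2].O=[N+]([O-])c1cccc([C:9](C(F)(F)F)=[O:3])c1`.

As drawn, from left to right, this step is a [2+2] cycloreversion of a beta-lactone to a ketene and a carbonyl compound.

The reactant holds a four-membered ring of three carbons and one oxygen. Going round it by labels, C9 is joined to C2 and O3, C2 to C6, and C6 back to O3. C9 also carries the trifluoromethyl group and a phenyl ring with a nitro group in the meta position. C2 is the methylene of the ring, and C6 holds the exocyclic carbonyl oxygen. C9 is a stereocentre on the left and has three neighbours on the right.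

Cutting C2-C9 and O3-C6 splits the ring across, so two fragments leave: C2 with C6, and C9 with O3. As drawn, C2 stays bonded to C6 and C9 stays bonded to O3 on both sides. On the right, C2-C6 rises to a double bond and gives the ketene. C9-O3 rises to a double bond in the carbonyl compound. C6 then holds two double bonds, one to C2 and one to its own oxygen. The ketene keeps nothing of the aryl side: its atoms are C2, C6 and the carbonyl oxygen, with two hydrogens on C2. The nitro group and the trifluoromethyl group are drawn alike on both sides, and both stay with the fragment of C9.

Notes for later: what follows is electronic energy at B3LYP-D3(BJ)/def2-SVP in the gas phase wherever nothing else is named, with each barrier counted from the minimum at the reactant end of the path. Bond orders are Wiberg bond orders in the IAO basis. The path has a single stage.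

How far apart are C2 and C9, and O3 and C6, partway up the climb? At 25% of the stretch of the path in which the bonds change the electronic energy at B3LYP-D3(BJ)/def2-SVP in the gas phase is 30.0 kcal/mol above the minimum at the reactant end of the path, with C2-C9 at 1.77 Å (bond order 0.83), O3-C6 at 1.57 Å (0.78).

Where does the transition state lie? The transition state lies at 59% of the stretch of the path in which the bonds change. Judged by how far the bond changes have come, the transition state is late.

Now C2-C9 and O3-C6 at that spot: at 59% of the stretch of the path in which the bonds change the electronic energy at B3LYP-D3(BJ)/def2-SVP in the gas phase is 53.0 kcal/mol above the minimum at the reactant end of the path, with C2-C9 at 2.12 Å (bond order 0.40), O3-C6 at 1.92 Å (0.34).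

The point at 59% of that stretch is not the path's end: its energy stands 27.6 kcal/mol above the minimum at the product end of the path. The step carries a reaction energy in electronic energy between the minima at the two ends of the path at B3LYP-D3(BJ)/def2-SVP in the gas phase that comes to 25.4 kcal/mol.

How high is the barrier of the step? The step has a barrier in electronic energy above the minimum at the reactant end of the path at B3LYP-D3(BJ)/def2-SVP in the gas phase that comes to 53.0 kcal/mol. Next to it stands a barrier in electronic energy above the minimum at the reactant end of the path at ωB97M-V/def2-TZVP//B3LYP-D3(BJ)/def2-SVP in the gas phase that comes to 57.4 kcal/mol.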